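In `C[N-:5][N+:3]#[C:9]C(F)(F)F.C[C@@H](C(F)(F)F)[CH:6]=[O:7]>>C[C@@H](C(F)(F)F)[C@@H:6]1[N:5](C)[N:3]=[C:9](C(F)(F)F)[O:7]1` the groups at the reacting atoms can be read straight off the drawing. The nitrile imine carries a methyl group on N5, the nitrogen with the formal minus charge, and a trifluoromethyl group on C9, the carbon at the other end of the chain. Between them stands N3 with the formal plus charge, joined to C9 by a triple bond.

The step drawn here, read from left to right, is a 1,3-dipolar cycloaddition of a nitrile imine to a carbonyl group.

The carbonyl partner is an aldehyde: C6 carries one hydrogen, a double bond to O7, and a neighbouring carbon that bears a hydrogen, a methyl group and a trifluoromethyl group. That neighbouring carbon is a stereocentre, drawn with a defined configuration. Two bonds form in the step. O7 ends up on C9 in the new bond C9-O7, and C6 ends up on N5 in the new bond N5-C6. The carbonyl bond O7-C6 drops to a single bond. C9-N3, drawn triple in the nitrile imine, is drawn double in the product. The product as drawn has no formal charges. It contains a five-membered ring, with the atoms in the order C6, N5, N3, C9, O7. C6 is a new stereocentre in that ring, drawn with a defined configuration.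

Every barrier is taken from the separated molecules; every structure stays as optimised in the gas phase; a solvent model changes the energy alone; barriers are told in electronic energy, at B3LYP-D3(BJ)/def2-SVP. The barrier of this step is 2.0 kcal/mol in the gas phase, 3.8 kcal/mol in a conductor-like polarizable continuum model of toluene, and the shift is +1.8 kcal/mol. Among the steps counted for the class, 54 in all, the same change of medium shifts the barrier by +1.6 kcal/mol in the median, and by +1.0 kcal/mol to +2.1 kcal/mol in eight of ten; this step belongs to those counted and lies within that span. With a further step of the class in view, the barrier in the conductor-like model of toluene is estimated as the one in the gas phase plus 1.6 kcal/mol; the margin that goes with the estimate is 0.6 kcal/mol, the span's greatest distance from the median; the margin is as wide as the shift scatters in the class and says nothing of a model's accuracy. This step's barrier by the rule is 2.0 kcal/mol plus 1.6 kcal/mol, which is 3.6 kcal/mol; the calculation in the conductor-like model of toluene gives 3.8 kcal/mol, so that 0.2 kcal/mol lies between the two, inside the margin; with nothing added the gap would be 1.8 kcal/mol.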